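Let me set the step down: `O=[S@@:6]1[O:4][CH2:3][CH:8]=[CH:9][C@H:1]1c1ccccc1F>>O=[S:6]=[O:4].Fc1ccccc1/[CH:1]=[CH:9]/[CH:8]=[CH2:3]`. The first thought on seeing these structures would be that the two breaking bonds differ sharply. As drawn, from left to right, this step is a retro-hetero-Diels-Alder loss of sulfur dioxide from a sultine to a diene.

I read the ring. It has six atoms: S6, O4, C3, C8, C9 and C1. C1 bears the fluorophenyl group and is bonded to S6. C3 is a methylene end bonded to O4. S6 also bears an oxygen outside the ring. C8 and C9 share the ring's double bond. On the right side that ring is gone. C1-S6 breaks. C3-O4 breaks. Sulfur leaves with both its oxygens. C1-C9 rises to a double bond. C8-C3 rises to a double bond. C9-C8 drops to a single bond. O4-S6 rises to a double bond. So four carbons stay in one chain, with the fluorophenyl group at its end. I commit to that reading.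

What would someone see with the structures alone? The forecaster reasoned that C1-S6 was a long, weak bond from sulfur to a benzylic carbon. The fluorophenyl group should stabilize partial radical or cationic character at C1 by conjugation, so C1-S6 should stretch a long way. The forecaster judged C3-O4 a stronger, shorter bond to a methylene carbon that it mistook for unactivated, though C3 is allylic, and it reasoned that this bond should lag. The forecaster argued that the weak carbon-sulfur bond and the benzylic activation would lower the cost of the step. The transition state should stand midway between reactant and product, since the bonds would be much stretched and the diene would not yet be complete.

Now I open the calculation. I check the saddle point before I trust it. It has a single imaginary frequency of 454i cm-1, and the path runs in one stage. What moves in that mode? Of the stretching of the two breaking bonds in the imaginary mode, C1-S6 makes up 8%, and of the stretching of the two breaking bonds in the imaginary mode, C3-O4 makes up 92%.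

Distances next, one bond at a time. I take the sulfur side. The path starts from a C1-S6 distance of 1.95 Å at the reactant end of the path and arrives at a C1-S6 distance of 2.46 Å at the transition state. The forecast of 2.45 Å for C1-S6 came out 0.01 Å too short, which counts as a hit.

I move to the oxygen side. This bond goes from a C3-O4 distance of 1.45 Å at the reactant end of the path to a C3-O4 distance of 1.86 Å at the transition state. For that bond, the forecast of 2.05 Å for C3-O4 came out 0.19 Å too long.

Distances alone leave the position of the saddle point open. I need electronic measures. Bond orders are Wiberg bond orders in the IAO basis and charges are IAO charges, at B3LYP-D3(BJ)/def2-SVP. I begin with the two atoms that end up together in the leaving fragment. The ring oxygen carries -0.55 e on O4 at the reactant end of the path and then -0.63 e on O4 at the transition state. The sulfur carries 1.22 e on S6 at the reactant end of the path and then 1.19 e on S6 at the transition state.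

Now the bonds themselves. The carbon chain shows C1-C9 with a bond order of 1.37, C8-C3 with a bond order of 1.34 and C9-C8 with a bond order of 1.47. On sulfur I find O4-S6 with a bond order of 1.09. The bond order of C1-S6 at the transition state, 0.32, is smaller than that of C3-O4, 0.48.

How far has each breaking bond come? C1-S6 has covered 60% of the way to its product bond order at the transition state, and C3-O4 has covered 48% of the way to its product bond order. On average the two breaking bonds stand at 54% of their change in bond order, with a synchronicity of 0.89 at the transition state. The blind forecast that the transition state would be central holds: this is a central transition state.

That leaves the energy, and I want the convention straight before I touch it. Unless something else is named, an energy here is an electronic energy at ωB97X-D/def2-TZVP on geometries from B3LYP-D3(BJ)/def2-SVP in the gas phase, and a barrier is counted from the reactant at its lowest located minimum. I take the balance of the step at once: the calculation gives a 3.2 kcal/mol reaction energy in electronic energy between the separate, relaxed molecules of the two sides at ωB97X-D/def2-TZVP//B3LYP-D3(BJ)/def2-SVP in the gas phase.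

I check the surroundings too. Going from the gas phase to the SMD (solvation model based on density) continuum model of acetonitrile at B3LYP-D3(BJ)/def2-SVP, in electronic energy, moves the barrier, counted from the reactant at its lowest located minimum, by 0.6 kcal/mol, which counts as about the same. Going from the gas phase to the SMD (solvation model based on density) continuum model of toluene at B3LYP-D3(BJ)/def2-SVP, in electronic energy, moves the barrier, counted from the reactant at its lowest located minimum, by 0.2 kcal/mol, which counts as about the same.

Now the climb itself, across the methods. The barrier in electronic energy above the reactant at its lowest located minimum in the gas phase, always with the saddle point and the minima on both sides as optimised at B3LYP-D3(BJ)/def2-SVP, comes to 18.3 kcal/mol at B3LYP-D3(BJ)/def2-SVP, 15.2 kcal/mol at B3LYP-D3(BJ)/def2-TZVP, 27.7 kcal/mol at M06-2X/6-311+G(d,p), 28.1 kcal/mol at ωB97X-D/def2-SVP and 25.0 kcal/mol at ωB97X-D/def2-TZVP. The blind forecast of 25.0 kcal/mol for the barrier in electronic energy above the reactant at its lowest located minimum at ωB97X-D/def2-TZVP//B3LYP-D3(BJ)/def2-SVP in the gas phase came out exactly right, which counts as a hit.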